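I start where the forecaster started, with the step as drawn: `CC(=O)OC[CH:10]=[C:7](C)C.C[C:5](=[O:2])[O:1][OH:3]>>CC(=O)OC[C@H:10]1[C:7](C)(C)[O:3]1.C[C:5]([OH:2])=[O:1]`. The forecaster reasoned that one molecule would hand its terminal oxygen to the other. As drawn, from left to right, this step is an epoxidation of an alkene by a peracid (the Prilezhaev reaction). Partner A is `CC(=O)OC[CH:10]=[C:7](C)C`, which bears C7 and C10, and partner B is `C[C:5](=[O:2])[O:1][OH:3]`, which bears O1, O2, O3, C5 and H3.

I read the drawing and commit to it. C7 carries two methyl groups. C10 carries one hydrogen and a methylene group that leads to the ester group. C7 and C10 share the double bond. On the other molecule, O3 stands at the end of the chain and carries H3. O1 links O3 to C5, and O2 is the carbonyl oxygen on C5. C10-O3 and C7-O3 form. H3-O2 forms. O3-H3 and O3-O1 break. The drawn epoxide has a three-membered ring. The other product is `CC(=O)O`.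

What would someone with only these structures conclude? The forecaster reasoned that the two methyl groups would make the alkene a good nucleophile toward the electrophilic oxygen. The ester group should withdraw weakly through the chain and should offset that slightly. The forecaster thought that the gas phase would give a polarised transition state no help. The forecaster reasoned its way from these points to a figure for the barrier. The forecaster expected O3 to sit closer to the more substituted C7. It expected the bond to C10 to be the longer one. The forecaster thought that H3 would stay bound to O3 and that H3-O2 would remain long. It expected the double bond to stretch slightly and the carbon-oxygen contacts to stay long. The forecaster concluded that the geometry would stand nearer the reactants and that the transition state would be early.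

Now I turn to the calculation. The saddle point carries a single imaginary frequency of 412i cm-1. I go to C10. The optimised structure has a C10-O3 distance of 2.10 Å at the transition state. The forecast of 2.10 Å for C10-O3 came out exactly right, which counts as a hit. Now I compare the two ring contacts. C10-O3 at the transition state, 2.10 Å, and C7-O3, 2.12 Å, are about the same. The hydrogen is next. Its new partner stands in the structure with an H3-O2 distance of 1.63 Å at the transition state. The forecast of 1.60 Å for H3-O2 came out 0.03 Å too short, which counts as a hit.

I stay with the peroxide end. The path starts with an O3-H3 distance of 0.99 Å at the reactant end of the path, and the saddle point has an O3-H3 distance of 1.01 Å at the transition state. For the peroxide link, the path starts with an O3-O1 distance of 1.43 Å at the reactant end of the path, and the saddle point has an O3-O1 distance of 1.83 Å at the transition state.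

Next I want a scale for the bonds. The charges are IAO charges and the bond orders are of Wiberg's kind, in the IAO basis, at B3LYP-D3(BJ)/def2-SVP. The oxygen transfer shows C10-O3 with a bond order of 0.30 at the transition state and C7-O3 with a bond order of 0.24. C10-O3 has made 32% of its change in bond order, and C7-O3 has made 27% of its change in bond order. O3-O1 has made 46% of its change in bond order. H3-O2 has made 16% of its change in bond order, and O3-H3 has made 10% of its change in bond order. On average the several forming and breaking bonds stand at 26% of their change in bond order. The blind forecast that the transition state would be early holds: the transition state is early.

I ask about the sequence now. Along the path the bonds change in one stage. Along the path O3-O1 changes before H3-O2, and along the path C10-O3 changes before O3-H3. Along the path H3-O2 and O3-H3 change together. The imaginary mode is worth a look as well. Of the stretching of the several forming and breaking bonds in the imaginary mode, C10-O3 makes up 35%, and of the stretching of the several forming and breaking bonds in the imaginary mode, O3-O1 makes up 34%.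

Then I look at the flow of charge between the molecules. Partner A has given up 0.33 e of charge at the transition state, and partner B has taken up 0.33 e of charge at the transition state. The frontier orbitals come next. The gap from the HOMO of partner A to the LUMO of partner B at B3LYP-D3(BJ)/def2-SVP, 6.3 eV, is smaller than the gap from the HOMO of partner B to the LUMO of partner A at B3LYP-D3(BJ)/def2-SVP, 7.9 eV.

The energies remain. The level is ωB97M-V/def2-TZVP//B3LYP-D3(BJ)/def2-SVP in the gas phase, the energies are given in free energy (low modes after Grimme, 1 M) and a barrier is counted from the complex of the two partners, unless something else is named. The step as a whole comes out with a reaction energy of -53.1 kcal/mol at ωB97M-V/def2-TZVP//B3LYP-D3(BJ)/def2-SVP in the gas phase, in free energy (low modes after Grimme, 1 M), between the minima at the two ends of the path. For the climb, the calculation gives a 26.8 kcal/mol barrier at ωB97M-V/def2-TZVP//B3LYP-D3(BJ)/def2-SVP in the gas phase, in free energy (low modes after Grimme, 1 M), above the complex of the two partners. The blind forecast of 18.0 kcal/mol for the barrier in free energy (low modes after Grimme, 1 M) above the complex of the two partners at ωB97M-V/def2-TZVP//B3LYP-D3(BJ)/def2-SVP in the gas phase came out 8.8 kcal/mol too low.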